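`CC(=O)[N-:5][N+:2](C)=[CH2:8].C[C:1]#[C:7]C(F)(F)F`

Two bonds have to be made here, C8-C1 and N5-C7, and none has to be broken outright. The partners are `CC(=O)[N-:5][N+:2](C)=[CH2:8]` and `C[C:1]#[C:7]C(F)(F)F`, and what comes out is `CC(=O)[N:5]1[N:2](C)[CH2:8][C:1](C)=[C:7]1C(F)(F)F`.

Look at what is drawn. In the nitrogen partner, C8 is a methylene end doubly bonded to N2, which carries the formal positive charge and a methyl group. N5 sits next to N2, carries the formal negative charge and bears the acetyl group. In the alkyne, C1 has the methyl group and C7 has the trifluoromethyl group. C8 goes to the methyl-bearing carbon and N5 goes to the carbon with the trifluoromethyl group. C8, N2 and N5 are joined in a row, and C1 is joined to C7, so a ring closes. The product ring has five members. In the drawn product C8-N2 drops to a single bond, and the triple bond C1-C7 is left as the double bond of the ring.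

That leaves the questions a bench chemist puts to such a scheme. How high is the barrier? Where on the way does the transition state lie? Do the bonds change in one go, or is there a stop in between?

To follow the bonds we need a yardstick: the bond orders are of Wiberg's kind, in the IAO basis and the charges are IAO charges. For the energies, barriers are counted from the complex of the two partners; unless something else is named they are given in electronic energy, in the gas phase, at B3LYP-D3(BJ)/def2-SVP.

Start on the reactant side of the top and look at the two gaps that have to close, carbon to carbon and nitrogen to carbon. In the calculation, at 24% of the stretch of the path in which the bonds change the electronic energy at B3LYP-D3(BJ)/def2-SVP in the gas phase is 8.6 kcal/mol above the complex of the two partners, with C8-C1 at 2.42 Å (bond order 0.17), N5-C7 at 2.43 Å (0.15).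

Next comes the top itself. According to the computed path, the transition state lies at 34% of the stretch of the path in which the bonds change, and judged by how far the bond changes have come, the transition state is early. The climb to that point is a barrier in electronic energy above the complex of the two partners at B3LYP-D3(BJ)/def2-SVP in the gas phase that comes to 9.5 kcal/mol. A single-point energy on the same geometries gives a barrier in electronic energy above the complex of the two partners at ωB97M-V/def2-TZVP//B3LYP-D3(BJ)/def2-SVP in the gas phase that comes to 12.5 kcal/mol.

What about the shape of the way beyond the top? The calculation finds that along the path the bonds change in one stage. For each of the new bonds there is a marker of its progress. For the carbon-carbon bond, C8-C1 is half changed at 46% of the stretch of the path in which the bonds change. For the nitrogen-carbon bond, N5-C7 is half changed at 60% of that stretch.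

What remains is the product end. The things to look at there are the two new ring bonds, their lengths and bond orders, and where the energy stands relative to the starting complex. Close to the end of the path, at 98% of the stretch of the path in which the bonds change the electronic energy at B3LYP-D3(BJ)/def2-SVP in the gas phase is 37.3 kcal/mol below the complex of the two partners, with C8-C1 at 1.53 Å (bond order 0.97), N5-C7 at 1.57 Å (0.96).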